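In the reaction `c1(c(N2CCN(C)CC2)nc2c(c[c:3]([Cl:2])cc2n1)/N=C(/N(C)C)CC)N1CCN(CC1)C.c1c[n-:7]nc1>>C1N(C)CCN(C1)c1nc2c(c[c:3](-[n:7]3cccn3)cc2/N=C(\CC)N(C)C)nc1N1CCN(C)CC1.[Cl-:2]`, C3 is a ring carbon that bears the chlorine Cl2, and each of its two ring neighbours carries a hydrogen. The side chain with its carbon-nitrogen double bond and the two methylpiperazine rings stand on ring atoms that are not neighbours of C3. In the pyrazolide, N7 bears the formal negative charge and has the second ring nitrogen as a neighbour. Between the two sides of the drawing, C3-N7 forms and C3-Cl2 breaks, and the chlorine appears as chloride. The step is an attack of an anion at an aromatic carbon that carries a halogen.

How high is the barrier of this step, and to which kind of energy and which zero does a given figure belong? Here values are gas-phase electronic energy, measured from the separated molecules, unless noted. The coordinates and energies were computed with OrbMol v2, a neural network potential. The step has a barrier of 4.2 kcal/mol, in electronic energy, above the separated molecules. A single initial conformer stands behind the barrier.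

Bare electronic energy is one kind of energy, and free energy is another. The treatment of low modes after Grimme gives each vibration an entropy between that of a harmonic oscillator and that of a free rotor, nearer the rotor the softer the vibration, while zero-point energy and enthalpy stay harmonic. The same saddle point then carries a barrier of 16.4 kcal/mol, in free energy (1 atm, 298 K, Grimme's treatment of low modes), above the isolated molecules. The barrier measured from the isolated molecules grows by 12.2 kcal/mol as free energy is used instead of electronic energy.

From where is the barrier counted? Two partners offer two zeros: the molecules apart, or the pair held in one minimum. The second zero gives a barrier of 20.8 kcal/mol, in electronic energy, above the two partners' complex. Counting from the complex of the two partners instead of the separate molecules puts 16.6 kcal/mol on the electronic barrier. In free energy, the second zero gives a barrier of 19.9 kcal/mol, in free energy, above the complex of both partners.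

On the product side stand the ring system with the pyrazole attached through N7 at C3, and chloride. The step has a reaction energy of -30.6 kcal/mol, in electronic energy, from one end of the path to the other, the products lying together as one complex (a count from the complex of the reactants, not from the separate molecules). The potential was built to copy ωB97M-V in def2-TZVPD. To match DFT on steps of this kind, the energy of the saddle point was lowered by three tenths of a kcal/mol.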